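Student: When acetic acid and the hydrazone of formaldehyde close to a four-membered ring, which bond goes when, and how high is the climb?

Tutor: Let us start with what the drawings show. In `C[C:2](O)=[O:8]` the carbon C2 carries a methyl group and a hydroxyl group and is doubly bonded to O8. In `N[N:5]=[CH2:7]` the nitrogen N5 carries an amino group and is doubly bonded to the methylene carbon C7. In the product `C[C:2]1(O)[O:8][CH2:7][N:5]1N` these four atoms make up a ring. C2-N5 forms and O8-C7 forms. C2-O8 drops to a single bond, and C7-N5 drops to a single bond as well. C2 ends up holding the methyl group, the hydroxyl group, the ring oxygen and the ring nitrogen.

What would one expect from that alone? A forecaster who saw only the structures reasoned that the lone pair of N5 would attack C2. It reasoned that this attack should pile negative charge on O8 and make C7 electrophilic. Only then, it thought, would O8 swing in and close onto C7. The forecaster expected a path with two recognizable stages over a single transition state, addition and then ring closure. The forecaster argued that the second bond would close late and that the small ring would be costly, so it expected a transition state toward the product side. It held that joining two double bonds into such a ring should be a demanding motion, and it expected the charge separation to ease the cost only in part.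

Now we walk along the path. Two conventions come before any number: the bond orders are of Wiberg's kind, in the IAO basis, and unless something else is named, an energy here is an electronic energy at B3LYP-D3(BJ)/def2-SVP in the gas phase, and a barrier is counted from the complex of the two partners.

Look at the two contacts near the reactant end of the stretch, nitrogen to carbon and oxygen to carbon: at 24% of the stretch of the path in which the bonds change the electronic energy at B3LYP-D3(BJ)/def2-SVP in the gas phase is 17.7 kcal/mol above the complex of the two partners, with C2-N5 at 2.02 Å (bond order 0.24), O8-C7 at 2.70 Å (0.01).

The next thing to watch is the oxygen end of the ring, at the top of the profile: at 76% of that stretch the energy is 55.3 kcal/mol, with C2-N5 at 1.52 Å (bond order 0.83), O8-C7 at 2.04 Å (0.42).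

On the sequence of the two new bonds, the blind forecast that C2-N5 would change before O8-C7 along the path holds: along the path O8-C7 lags behind C2-N5. On the number of stages, the forecast that the path would run in two stages does not hold: the path runs in one stage. As for where the top lies, the forecast that the transition state would be late holds: judged by how far the bond changes have come, the transition state is late.

That leaves your question about the height. For the climb the calculation gives a 55.3 kcal/mol barrier in electronic energy above the complex of the two partners at B3LYP-D3(BJ)/def2-SVP in the gas phase. An energy taken on the same geometries with the second method gives a 54.9 kcal/mol barrier in electronic energy above the complex of the two partners at ωB97M-V/def2-TZVP//B3LYP-D3(BJ)/def2-SVP in the gas phase. Held against the first of these, the blind forecast of 36.0 kcal/mol for the barrier in electronic energy above the complex of the two partners at B3LYP-D3(BJ)/def2-SVP in the gas phase came out 19.3 kcal/mol too low.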